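Which bonds are made and broken in the step `F[C:7]F.CN(C)C(=O)[C:9]1=[CH:4]CCC1>>CN(C)C(=O)[C@:9]12CCC[C@H:4]1[C:7]2(F)F`, which molecules stand on its two sides, and what sits at its reacting atoms?

The step makes two new bonds, C7-C9 and C7-C4, and breaks none, while C9-C4, the double bond of the alkene, drops to a single bond. The step drawn here, read from left to right, is an addition of a singlet carbene to an alkene (cyclopropanation). On the left stand two neutral molecules. One is difluorocarbene, `F[C:7]F`, whose carbon C7 carries two fluorine atoms. The other, `CN(C)C(=O)[C:9]1=[CH:4]CCC1`, is a cyclopentene, and its ring double bond joins C9 and C4. C9 carries the dimethylamide group, attached through the carbonyl carbon, and has no hydrogen atom, whereas C4 carries one hydrogen atom. On the right stands a single molecule, the bicyclic amide `CN(C)C(=O)[C@:9]12CCC[C@H:4]1[C:7]2(F)F`. This product holds a three-membered ring and a five-membered ring that share one edge. The atoms C7, C9 and C4 make up the new ring. C7 has two bonded neighbours on the left and four on the right. C9 and C4 are drawn as stereocentres on the right, and neither is one on the left.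

For both reaction energies the reactant side's energy is taken off the product side's: a difference between the separate, relaxed molecules of the two sides; the class is one in which two molecules become one; geometries, harmonic frequencies and energies are all computed at B3LYP-D3(BJ)/def2-SVP in the gas phase; 298.15 K, every species an ideal gas at 1 atm. In electronic energy the reaction energy is -57.4 kcal/mol, in free energy -40.5 kcal/mol: this step's correction comes to +16.9 kcal/mol. Two molecules end as one, so free motion has turned into vibration: the entropy term alone comes to +13.7 kcal/mol; the remaining +3.2 kcal/mol of the correction comes from zero-point energy and thermal enthalpy. Over all 22,021 computed steps in which two molecules become one, whatever their class, none larger than 28 non-hydrogen atoms, the middle one of the corrections is +18.1 kcal/mol; four in five stay between +16.1 kcal/mol and +19.7 kcal/mol; a step of an unknown class can go by this: add 18.1 kcal/mol to its electronic reaction energy, give or take 2.0 kcal/mol. That margin comes from the classes counted, most of them cycloadditions, and does not hold for every class: many steps that join two molecules add only about 15 kcal/mol. +16.7 kcal/mol is the median correction of 134 counted steps of this one class; four in five of them lie from +16.1 kcal/mol to +17.2 kcal/mol; this step's own correction lies inside that range. The class's rule gives a further step's reaction energy in free energy as its electronic reaction energy plus 16.7 kcal/mol, give or take 0.6 kcal/mol (how far that range reaches from its median); neither margin says how accurate a reaction energy is at this level: each measures the spread of the correction. On this step the coarser rule gives -39.3 kcal/mol against -40.5 kcal/mol computed: 1.2 kcal/mol apart, inside the coarser rule's margin of 2.0 kcal/mol. By the class's rule the estimate is -57.4 kcal/mol plus 16.7 kcal/mol, or -40.7 kcal/mol: a gap of 0.2 kcal/mol to the computed -40.5 kcal/mol, inside that rule's margin of 0.6 kcal/mol; the nearer estimate is the class's.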